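`CCC(=O)/[C:6](C)=[S+:9]/[O-:2].FC(F)(F)[C:5]#[CH:8]`

Five atoms make up the ring in which the bonds change: C6, S9 and O2 from the sulfine, C5 and C8 from the alkyne. The reaction as drawn is `CCC(=O)/[C:6](C)=[S+:9]/[O-:2].FC(F)(F)[C:5]#[CH:8]>>CCC(=O)[C@:6]1(C)[S:9][O:2][C:5](C(F)(F)F)=[CH:8]1`. As drawn, from left to right, this step is a 1,3-dipolar cycloaddition of a sulfine (a thiocarbonyl oxide) to an alkyne. This sulfine has two forms, and this step starts from the one with the larger group on carbon across from the oxygen; its barrier and reaction energy count from that form alone.

Now the drawing, atom by atom. C6 carries a methyl group and a carbonyl group that ends in an ethyl group, and C6 is double-bonded to S9. S9 holds the formal positive charge and O2 the formal negative one. In the alkyne, C5 bears the trifluoromethyl group, C8 bears its one hydrogen, and a triple bond joins the two. Two bonds form, C6-C8 and O2-C5. C6-S9 drops to a single bond, and C8-C5 ends as a double bond inside the new ring. S9 and O2 stay joined in that ring, which runs C6, S9, O2, C5, C8 and back to C6. C6 ends with four different neighbours: S9, C8, the methyl group and the carbonyl group. The carbonyl group takes no part in the drawn bond changes, and at the transition state it is s-trans: its oxygen lies on the side of its bond to C6 away from the double bond C6-S9.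

The level is B3LYP-D3(BJ)/def2-SVP in the gas phase, the energies are given in electronic energy and a barrier is counted from the complex of the two partners, unless something else is named. The bond orders are of Wiberg's kind, in the IAO basis.

Take the pair C6 and C8 and the pair O2 and C5. 2% of the way along the stretch of the path in which the bonds change, the electronic energy at B3LYP-D3(BJ)/def2-SVP in the gas phase lies 11.9 kcal/mol above the complex of the two partners; C6-C8 measures 2.65 Å (bond order 0.05), O2-C5 measures 2.48 Å (0.06).

Where does the transition state lie? The transition state lies at 40% of the stretch of the path in which the bonds change. How high does the energy stand there? The calculation gives a barrier of 21.1 kcal/mol above the complex of the two partners, in electronic energy at B3LYP-D3(BJ)/def2-SVP in the gas phase. Beside it stands a barrier of 27.4 kcal/mol above the complex of the two partners, in electronic energy at ωB97M-V/def2-TZVP//B3LYP-D3(BJ)/def2-SVP in the gas phase. The path has a single stage.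

How far have the two forming bonds come at the transition state? At the transition state the two forming bonds stand, on average, at 31% of their change in bond order; under 40% counts as early and over 60% as late, so it is early; the per cent of the stretch measures something else, the place on the way.

Now look at C6-C8 and O2-C5. 96% of the way along the stretch of the path in which the bonds change, the electronic energy at B3LYP-D3(BJ)/def2-SVP in the gas phase lies 31.3 kcal/mol below the complex of the two partners; C6-C8 measures 1.65 Å (bond order 0.93), O2-C5 measures 1.45 Å (0.99).

The point at 96% of that stretch is not the path's end: its energy stands 22.2 kcal/mol above the minimum at the product end of the path. The step has a reaction energy that comes to -53.5 kcal/mol between the minima at the two ends of the path, in electronic energy at B3LYP-D3(BJ)/def2-SVP in the gas phase. The def2-SVP basis is too small for the bonds of oxidised sulfur. With the geometries unchanged, a better level, ωB97M-V/def2-TZVP, gives this step a reaction energy of -46.2 kcal/mol.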